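`O=[S@:3]1[CH2:5][CH:2]=[CH:4][C@@H:8](c2ccoc2)[O:9]1>>O=[S:3]=[O:9].c1cc(/[CH:8]=[CH:4]/[CH:2]=[CH2:5])co1`

`O=[N+]([O-])c1cccc([C@H:8]2[CH:4]=[CH:2][CH2:5][S@@:3](=O)[O:9]2)c1>>O=[N+]([O-])c1cccc(/[CH:8]=[CH:4]/[CH:2]=[CH2:5])c1.O=[S:3]=[O:9]`

As drawn, from left to right, either reaction is a retro-hetero-Diels-Alder loss of sulfur dioxide from a sultine to a diene.

The single change between the two structures is the group on C8: the 3-furyl member carries a furan ring there, joined through a ring carbon that is not next to the furan oxygen, and the 3-nitrophenyl member carries a benzene ring with a nitro group meta to the bond to C8. Neither group has a labelled atom in it. Everything else in the drawing is common to the two molecules, and what I say of the atoms goes for both.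

Each starting material is a six-membered ring of S3, C5, C2, C4, C8 and O9. S3 also bears a doubly bonded oxygen outside the ring, and it is joined to the methylene carbon C5 and to the ring oxygen O9. C2 and C4 are the alkene carbons of the ring. C8 holds O9, one hydrogen and the changed group, which puts that group directly on an atom that loses a bond.

Two bonds break: C5-S3 breaks, and C8-O9 breaks. In the same step C5-C2 rises to a double bond, C4-C8 rises to a double bond, C2-C4 drops to a single bond, and O9-S3 rises to a double bond.

S3 departs with its two oxygens as sulfur dioxide. The carbons C5, C2, C4 and C8 remain as the diene, with a methylene end at C5 and the changed group at C8, drawn trans across C4-C8.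

The barriers are given in electronic energy, in the gas phase; no lower barrier is named where the two lie within 1.0 kcal/mol; both levels use one set of geometries, optimised at B3LYP-D3(BJ)/def2-SVP; the zero of both barriers is the reactant at its lowest located minimum.

The 3-furyl member comes to a barrier of 19.3 kcal/mol at M06-2X/def2-TZVP, the 3-nitrophenyl member to one of 20.8 kcal/mol, a gap of 1.5 kcal/mol with the 3-furyl member as the lower.

For the 3-furyl member the barrier at ωB97M-V/def2-TZVP is 19.2 kcal/mol, for the 3-nitrophenyl member it is 20.7 kcal/mol; between the two lies a gap of 1.5 kcal/mol, the 3-furyl member being the lower.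

The barriers move by -0.1 kcal/mol for the 3-furyl member and by -0.1 kcal/mol for the 3-nitrophenyl member between M06-2X/def2-TZVP and ωB97M-V/def2-TZVP; the gap, the 3-nitrophenyl member's barrier less the 3-furyl member's, stays at +1.5 kcal/mol: unchanged to the tenth.

With 306 pairs of 266 reactions of this class counted, the median size of a barrier's move is 0.4 kcal/mol, that of a gap's move 0.3 kcal/mol; 0.5 kcal/mol or less is the move of eight gaps in ten; of the 169 pairs whose gap is called at M06-2X/def2-TZVP, the order at ωB97M-V/def2-TZVP is the same in 156, the reverse in none and too close to call in 13; this pair is one of those counted.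

If a further pair of this class is in question, the gap at M06-2X/def2-TZVP stands for the gap at ωB97M-V/def2-TZVP, give or take 0.5 kcal/mol in eight cases of ten; the barriers themselves move somewhat further: 0.4 kcal/mol in the median against 0.3 kcal/mol, less than twice as far; the 0.5 kcal/mol comes from the spread of the gaps' moves and says nothing of the error of either level.

The gap of this pair moves by 0.0 kcal/mol, which lies within the 0.5 kcal/mol that covers eight cases of ten; the 3-furyl member has the lower barrier at M06-2X/def2-TZVP and at ωB97M-V/def2-TZVP alike: the order holds.

How often such an estimate holds was counted on some computed cases of the class; for further cases it may hold less often.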